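How close can anyone get to the barrier and the transition state of this step from the drawing alone?

It is a good question, and the fair way to answer it is to begin with what the forecaster could see, and what not. It had the structures and the bonds that change, and it had no number from the calculation. Let us look at what it looked at: `CC(C)[C:2]1([Se@@:3](C)=[O:9])CC[CH2:1]1>>CC(C)[C:2]1=[CH:1]CC1.C[Se:3][OH:9]`. The step drawn here, read from left to right, is a selenoxide syn elimination.

Read the left side slowly. The reactant holds a four-membered carbon ring. One ring carbon, C2, bears the isopropyl group and the selenium atom Se3, and Se3 carries a methyl group and the oxygen O9. The neighbouring ring carbon C1 bears H1, the hydrogen that moves. Now the right side. The hydrocarbon `CC(C)[C:2]1=[CH:1]CC1` keeps the ring and has a double bond between C1 and C2, and `C[Se:3][OH:9]` holds the selenium, its methyl group, the oxygen and, on that oxygen, H1. Three bonds are redrawn: H1-O9 forms, and H1-C1 and C2-Se3 break. C1-C2 rises to a double bond, and Se3-O9 drops to a single bond.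

From this drawing the forecaster began to reason. The forecaster reasoned that O9 would pull H1 off C1 as C2-Se3 gave way. It thought the bond from selenium to the tertiary carbon C2 should be long and weak. The forecaster judged that the substituted new double bond should help. Against that, it expected the double bond in the small ring to cost energy. The forecaster concluded that the barrier should come from the balance of those two effects, and it guessed a value. It expected the carbon-selenium bond to be clearly stretched at the transition state. The forecaster pictured H1 still partway from C1 toward O9. It expected a transition state near the middle of the path.

Now to the calculation, one item at a time. Start with H1 and the carbon it leaves: the optimised structures have H1-C1 at 1.10 Å at the reactant end of the path and then H1-C1 at 1.30 Å at the transition state. The forecast of 1.38 Å for H1-C1 turned out 0.08 Å too long, which counts as a hit. The receiving end of the transfer shows H1-O9 at 1.30 Å, and the path closes with H1-O9 at 0.98 Å at the product end of the path.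

Next comes the bond to selenium. The path opens with C2-Se3 at 2.03 Å at the reactant end of the path and arrives at C2-Se3 at 2.61 Å at the transition state. The forecast of 2.40 Å for C2-Se3 turned out 0.21 Å too short.

What motion carries the molecule across the saddle point? The calculation has a single imaginary frequency of 940i cm-1. H1-O9 makes up 54% of the stretching of the three forming and breaking bonds in the imaginary mode, H1-C1 makes up 45% of the stretching of the three forming and breaking bonds in the imaginary mode and C2-Se3 makes up 0% of the stretching of the three forming and breaking bonds in the imaginary mode.

One definition helps with the next part: by bond order is meant the Wiberg bond order in the IAO basis, by charge the IAO charge, at B3LYP-D3(BJ)/def2-SVP. At the saddle point we meet an H1-C1 bond order of 0.51 at the transition state beside an H1-O9 bond order of 0.39. The bond order of C2-Se3 at the transition state, 0.37, is smaller than that of H1-C1, 0.51. The ring bond between the two carbons shows a C1-C2 bond order of 1.29 at the transition state. Selenium holds 1.05 e on Se3 at the reactant end of the path, then 0.64 e on Se3 at the transition state. Its oxygen holds -0.88 e on O9 at the reactant end of the path, then -0.72 e on O9 at the transition state.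

Now the question of where on the path the saddle point stands. H1-O9 stands at 46% of its change in bond order, H1-C1 stands at 48% of its change in bond order and C2-Se3 stands at 54% of its change in bond order. H1-C1 and H1-O9 are about equally far along at the transition state. The three forming and breaking bonds have made 49% of their change in bond order on average at the transition state, with a synchronicity of 0.95 at the transition state. The path runs in one stage. The blind forecast that the transition state would be central holds: the transition state is central.

That leaves the energies. What follows is free energy (low modes after Grimme, 1 atm) at PBE0-D3(BJ)/def2-TZVP on geometries from B3LYP-D3(BJ)/def2-SVP in the gas phase, with each barrier counted from the reactant at its lowest located minimum, wherever nothing else is named. Comparing the two ends of the step gives a reaction energy that comes to -8.0 kcal/mol in free energy (low modes after Grimme, 1 atm) between the separate, relaxed molecules of the two sides at PBE0-D3(BJ)/def2-TZVP//B3LYP-D3(BJ)/def2-SVP in the gas phase. A continuum medium can also be tried on the saddle point: at B3LYP-D3(BJ)/def2-SVP, in electronic energy, a conductor-like polarizable continuum model of acetonitrile in place of the gas phase raises the barrier, counted from the reactant at its lowest located minimum, by 2.5 kcal/mol. Now the height itself. Keeping the structures of the saddle point and of the minima on both sides as B3LYP-D3(BJ)/def2-SVP gave them, the barrier in free energy (low modes after Grimme, 1 atm) above the reactant at its lowest located minimum in the gas phase is 14.2 kcal/mol at B3LYP-D3(BJ)/def2-SVP, 16.5 kcal/mol at B3LYP-D3(BJ)/6-31G(d), 16.7 kcal/mol at B3LYP-D3(BJ)/def2-TZVP, 15.9 kcal/mol at PBE0-D3(BJ)/def2-SVP and 18.4 kcal/mol at PBE0-D3(BJ)/def2-TZVP. The blind forecast of 22.0 kcal/mol for the barrier in free energy (low modes after Grimme, 1 atm) above the reactant at its lowest located minimum at PBE0-D3(BJ)/def2-TZVP//B3LYP-D3(BJ)/def2-SVP in the gas phase turned out 3.6 kcal/mol too high.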